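Start with the bonds: in `C1CC1[N+:2](=[CH2:7])[O-:6].Clc1cccc([C:1]#[CH:8])c1>>Clc1cccc([C:1]2=[CH:8][CH2:7][N:2](C3CC3)[O:6]2)c1` you have to make C7-C8 and O6-C1. C7 is the methylene end of one molecule, and C8 is the terminal alkyne carbon of the other, still carrying its hydrogen. On the way C7-N2 drops to a single bond and C8-C1 goes from triple to double. Nothing in the drawing breaks outright. The new ring closes through C1, C8, C7, N2 and O6, and the formal charges on N2 and O6 are gone in the product.

Now the one change. The partner `[CH2:7]=[N+:2]([O-:6])C1CC1` stays as it is, and both members carry the cyclopropyl ring on N2. The alkyne `[CH:8]#[C:1]c1cccc(Cl)c1` is swapped for `[CH:8]#[C:1]c1c(F)c(F)c(F)c(F)c1F`. Where does the swap sit? The group on C1 is 3-chlorophenyl in one member and pentafluorophenyl in the other. C1 gains a bond, O6-C1, and the group stands right on that atom. Its neighbour C8 gains C7-C8.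

So you have three questions. What does the swap do to the barrier? Does it reach O6-C1 alone, or C7-C8 as well? And where does the step end?

The setting, unless another is named: electronic energy, ωB97M-V/def2-TZVP//B3LYP-D3(BJ)/def2-SVP, the gas phase, with a barrier measured from the separated molecules. In the calculation, going from the pentafluorophenyl member to the 3-chlorophenyl member raises the barrier in electronic energy above the separated molecules at ωB97M-V/def2-TZVP//B3LYP-D3(BJ)/def2-SVP in the gas phase by 1.1 kcal/mol, from 11.5 kcal/mol to 12.6 kcal/mol.

Now look at each transition state, where the reacting atoms form a ring of five atoms. The bond orders are of Wiberg's kind, in the IAO basis, at B3LYP-D3(BJ)/def2-SVP. What does the optimised structure show? The 3-chlorophenyl member has lengths of 2.07 Å for C7-C8 and 2.34 Å for O6-C1 at the transition state of the 3-chlorophenyl member. The pentafluorophenyl member has lengths of 2.04 Å for C7-C8 and 2.36 Å for O6-C1 at the transition state of the pentafluorophenyl member.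

Take O6-C1 now, the bond on the carbon that carries the group. Setting the members side by side, the two members are about the same in the O6-C1 distance, the share of its change in bond order that C7-C8 has made and the share of its change in bond order that O6-C1 has made, all at the transition state.

And C7-C8, the bond on the neighbouring carbon? Which of the two new bonds has come further in each member? At the transition state of the 3-chlorophenyl member, C7-C8 is further along than O6-C1, and C7-C8 is further along than O6-C1 at the transition state of the pentafluorophenyl member. Where on the path does the saddle point lie? Here the transition state is early in both members.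

Where does the step end? It ends in the rings `Clc1cccc(C2=CCN(C3CC3)O2)c1` and `Fc1c(F)c(F)c(C2=CCN(C3CC3)O2)c(F)c1F`, and for these the reaction energy in electronic energy between the separate, relaxed molecules of the two sides at ωB97M-V/def2-TZVP//B3LYP-D3(BJ)/def2-SVP in the gas phase for the pentafluorophenyl member, -51.1 kcal/mol, is higher than that for the 3-chlorophenyl member, -52.6 kcal/mol.

One final pair of barriers to set beside the opening pair: the barrier in electronic energy above the separated molecules at B3LYP-D3(BJ)/def2-SVP in the gas phase for the pentafluorophenyl member, 4.5 kcal/mol, is lower than that for the 3-chlorophenyl member, 6.7 kcal/mol.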